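Question: when `N#CC#[N+][O-]` adds across `C=CSC`, which of the two orientations has the lower barrier, and how do the two transition states differ?

Start from the structures as drawn. In `N#C[C:7]#[N+:6][O-:2]` the carbon C7 carries the cyano group and is triply bonded to N6. N6 carries a formal positive charge, and O2, at the end of the chain, carries a formal negative charge. In `CS[CH:9]=[CH2:1]` the carbon C9 carries the methylthio group and is doubly bonded to C1, a methylene end with no substituent. The first molecule offers the two ends C7 and O2, the alkene offers the two ends C9 and C1, and these can be paired in two ways.

On the substituted carbon at carbon path, C7-C9 forms and O2-C1 forms, giving `CS[C@H:9]1[CH2:1][O:2][N:6]=[C:7]1C#N`. In that product C9 stands next to C7, and C1 is bonded to O2. On the substituted carbon at oxygen path, C7-C1 forms and O2-C9 forms, giving `CS[C@@H:9]1[CH2:1][C:7](C#N)=[N:6][O:2]1`. In that product C9 is bonded to both O2 and sulfur, and C1 lies between C9 and C7. On both paths two bonds form, C7-N6 drops to a double bond and C9-C1 drops to a single bond. Each product has a five-membered ring made of O2, N6, C7, C1 and C9.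

From the structures alone, a forecast of the orientation would run through the orbitals of the two partners. The forecaster reasoned that the sulfur lone pair would push electron density toward C1. It reasoned that the alkene would then act as the electron-rich partner. The forecaster expected the filled orbital of the alkene to meet the empty orbital of the dipole. It reasoned that the cyano group would lower that empty orbital further. The largest coefficient of the filled orbital should sit on C1, and that of the empty orbital should sit on C7. Matching large with large should favour C7-C1 and should leave O2 to close onto C9. The forecaster expected sulfur to stabilize positive character developing at C9 as oxygen came in. The forecaster expected that the substituted carbon at oxygen path would have the lower barrier, and it guessed a definite size for the gap.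

Now the energies: the level is ωB97M-V/def2-TZVP//B3LYP-D3(BJ)/def2-SVP in the gas phase and the energies are given in electronic energy, unless something else is named; a barrier is counted from the separated molecules. The blind forecast that the substituted carbon at oxygen path would have the lower barrier holds: the barrier in electronic energy above the separated molecules at ωB97M-V/def2-TZVP//B3LYP-D3(BJ)/def2-SVP in the gas phase on the substituted carbon at oxygen path, 9.3 kcal/mol, is lower than that on the substituted carbon at carbon path, 14.5 kcal/mol. As for the size of the gap, the blind forecast of 4.0 kcal/mol for the gap by which the substituted carbon at oxygen path would lie below the other, both barriers taken in electronic energy above the separated molecules at ωB97M-V/def2-TZVP//B3LYP-D3(BJ)/def2-SVP in the gas phase, came out 1.2 kcal/mol too small, which counts as a hit.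

In the calculation, the barrier in electronic energy above the separated molecules at ωB97M-V/def2-TZVP//B3LYP-D3(BJ)/def2-SVP in the gas phase of the substituted carbon at oxygen path lies 5.2 kcal/mol below that of the substituted carbon at carbon path. The substituted carbon at oxygen path is favoured over the substituted carbon at carbon path, of the paths computed. For the same pair of transition states, the barrier in electronic energy above the separated molecules at B3LYP-D3(BJ)/def2-SVP in the gas phase on the substituted carbon at oxygen path, 5.0 kcal/mol, is lower than that on the substituted carbon at carbon path, 10.5 kcal/mol. For the two products, the reaction energy in electronic energy between the separate, relaxed molecules of the two sides at ωB97M-V/def2-TZVP//B3LYP-D3(BJ)/def2-SVP in the gas phase on the substituted carbon at oxygen path, -53.9 kcal/mol, is lower than that on the substituted carbon at carbon path, -52.1 kcal/mol.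

What separates the two transition states? For what comes next, charges are IAO charges and bond orders are Wiberg bond orders in the IAO basis, at B3LYP-D3(BJ)/def2-SVP. On each path the reacting atoms form a ring of five atoms at the transition state. The transition state is early in both paths. The forming bonds come next: the mean share of their change in bond order that the two forming bonds have made at the transition state of the substituted carbon at oxygen path, 21%, is smaller than that at the transition state of the substituted carbon at carbon path, 28%. The balance between the two forming bonds is given by the synchronicity: the synchronicity at the transition state of the substituted carbon at carbon path, 0.94, is larger than that at the transition state of the substituted carbon at oxygen path, 0.68.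

The charges complete the comparison. At the carbon that carries the cyano group, the charge on C7 at the transition state of the substituted carbon at carbon path, -0.02 e, and that at the transition state of the substituted carbon at oxygen path, -0.01 e, are about the same. The alkene carbons of the substituted carbon at carbon path show a charge of -0.24 e on C9 at the transition state of the substituted carbon at carbon path and a charge of -0.25 e on C1. Those of the substituted carbon at oxygen path show a charge of -0.22 e on C9 at the transition state of the substituted carbon at oxygen path and a charge of -0.31 e on C1. Then comes the oxygen end: the charge on O2 at the transition state of the substituted carbon at oxygen path, -0.30 e, is more negative than that at the transition state of the substituted carbon at carbon path, -0.25 e.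

Does the charge on O2 at the transition state go along with the barrier here?

In this pair the lower barrier in electronic energy above the separated molecules at ωB97M-V/def2-TZVP//B3LYP-D3(BJ)/def2-SVP in the gas phase goes with the more negative charge on O2 at the transition state.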